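`O[C@H:3]1[CH2:5][C@H:4]2C[C@H:8]21`

A hydroxyl group sits on C3, one of the reacting atoms, in `O[C@H:3]1[CH2:5][C@H:4]2C[C@H:8]21>>O/[CH:3]=[CH:8]/C[CH:4]=[CH2:5]`. The class of this step gathers steps that start from one molecule, drawn from two public data sets and recomputed at one level, in each of which, as here, two carbon-carbon bonds break and two carbon-carbon single bonds become double bonds. Membership goes by the changing bonds and by which of them share an atom, not by what else the molecule bears; the largest member has 10 non-hydrogen atoms. The reactant `O[C@H:3]1[CH2:5][C@H:4]2C[C@H:8]21` is a bicyclic alcohol with five ring carbons. Its four-membered ring runs through C3, C5, C4 and C8, and it shares the C4-C8 bond with a three-membered ring whose third member is an unlabelled methylene carbon. C3 carries one hydrogen besides its hydroxyl group and is bonded to C5 and C8. C5 is a methylene carbon between C3 and C4. C4 and C8 are the two bridgehead carbons, each with one hydrogen, and each is bonded to the unlabelled methylene carbon. The C3-C5 bond breaks, and so does the C4-C8 bond common to both rings. C3-C8 rises to a double bond, and C5-C4 rises to a double bond. At the saddle point, C3, C5, C4 and C8 form a ring of four atoms. The product `[CH2:5]=[CH:4]C/[CH:8]=[CH:3]/O` is an open-chain enol: C3 now bears the hydroxyl group and one hydrogen on the new C3-C8 double bond, C5 is a methylene end of the new C5-C4 double bond, and C8 and C4 each bear one hydrogen and the unlabelled methylene carbon that links the two double bonds. B3LYP-D3(BJ)/def2-SVP for energies, geometries and harmonic frequencies alike, an ideal gas at 298.15 K and 1 atm; in this class one molecule passes through the saddle point, and barriers count from the minimum at the reactant end of the path. From electronic to Gibbs free energy a barrier adds three changes: zero-point energy, thermal enthalpy, and entropy times minus the temperature. In electronic energy the barrier is 46.0 kcal/mol, in free energy 43.8 kcal/mol: this step's correction comes to -2.2 kcal/mol. -0.2 kcal/mol is the entropy term by itself: translation and nearly all rotation of the single molecule carry through to the saddle point unchanged. Counted over 63 of the class's steps, the correction has a median of -3.3 kcal/mol; the middle four fifths reach from -5.0 kcal/mol to -1.7 kcal/mol; the step told here lies inside that range. For a further step of the class: its electronic barrier less 3.3 kcal/mol, margin 1.7 kcal/mol: enough in at least four of five counted steps. Applied here the rule yields 42.7 kcal/mol, the calculation 43.8 kcal/mol; that leaves 1.1 kcal/mol, which is inside the margin.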